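What does each atom of this boron enolate and this aldehyde end up bonded to, once the two are one molecule?

The step as drawn is `C/[CH:5]=[C:8](\C)[O:4][B:1](C)C.[CH2:9]=[O:7]>>C[C@H:5]([C:8](C)=[O:4])[CH2:9][O:7][B:1](C)C`. On the enolate `C/[CH:5]=[C:8](\C)[O:4][B:1](C)C` a methyl group sits on C5 and a second one on C8, the two carbons of its double bond, and two further methyl groups sit on B1, which is attached to the enolate's oxygen, O4. The aldehyde `[CH2:9]=[O:7]` has two hydrogens on its carbon, C9, and its oxygen is O7.

As drawn, from left to right, this step is an aldol addition of a boron enolate to an aldehyde over a ring of six in which boron passes from the enolate's oxygen to the aldehyde's.

The right-hand side is a single molecule, `C[B:1](C)[O:7][CH2:9][C@H:5](C)[C:8](C)=[O:4]`. Its new carbon-carbon bond is C5-C9, joining the enolate to the aldehyde's carbon. Its new boron-oxygen bond is B1-O7, and O4-B1 is lost. C5-C8 drops to a single bond, and O7-C9 drops to a single bond as well. C8-O4 rises to a double bond, the carbonyl of a ketone. C5, a doubly bonded carbon on the left, is a stereocentre on the right, drawn with one configuration. The chain from C5 through C9 to O7 ends in the dimethylboron group.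

The two reaction energies told here are taken between the separate, relaxed molecules of the two sides, as the product side's energy less the reactant side's; the geometries, the harmonic frequencies and the energies all come from one level, B3LYP-D3(BJ)/def2-SVP in the gas phase; throughout this class two molecules become one. This step's reaction energy is -35.9 kcal/mol in electronic energy and -31.2 kcal/mol with zero-point energy: a correction of +4.7 kcal/mol. Every vibration keeps some energy even at absolute zero, its zero-point energy; two molecules end as one, so free motion has turned into further vibrations, and the product side holds more zero-point energy. Taking every class together, over 22,029 computed steps in which two molecules become one, none larger than 28 non-hydrogen atoms, the middle one of the corrections is +4.5 kcal/mol; four in five stay between +3.4 kcal/mol and +5.6 kcal/mol; without a class to go by, the estimate is the electronic reaction energy plus 4.5 kcal/mol, give or take 1.1 kcal/mol. That margin comes from the classes counted, most of them cycloadditions, and holds less often outside them. For the 54 steps counted in this class alone the correction has a median of +4.2 kcal/mol and spans +3.5 kcal/mol to +4.8 kcal/mol in four cases of five; the step told here stands inside that range. For a further step of the class: add 4.2 kcal/mol to its electronic reaction energy to obtain the one with zero-point energy; margin 0.7 kcal/mol, that range's farthest reach from its median; what the margin covers is the correction's spread, not the error of a reaction energy. The coarser rule, worked on this step, gives -31.4 kcal/mol where the calculation has -31.2 kcal/mol: 0.2 kcal/mol apart, inside the coarser rule's margin of 1.1 kcal/mol. The class's rule yields -35.9 kcal/mol plus 4.2 kcal/mol, that is -31.7 kcal/mol, and leaves 0.5 kcal/mol to the computed -31.2 kcal/mol: inside the class's margin of 0.7 kcal/mol; of the two the rule by the count of molecules lands nearer.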